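`CO[C:10]1=[CH:7][CH:9]=[CH:6][CH2:8][S:3](=O)(=O)[CH2:4]1`

A: Start at S3. It carries two oxygens, and its two ring neighbours are the methylene carbons C4 and C8. C4 is bonded to C10, which bears the methoxy group and a double bond to C7. C8 is bonded to C6, the end of the second double bond, C9-C6. The reactant is a seven-membered ring.

B: Draw the whole step for me.

A: `CO[C:10]1=[CH:7][CH:9]=[CH:6][CH2:8][S:3](=O)(=O)[CH2:4]1>>CO[C:10](/[CH:7]=[CH:9]\[CH:6]=[CH2:8])=[CH2:4].O=[S:3]=O`

B: Which bonds go?

A: C8-S3 breaks and C4-S3 breaks, and S3 leaves with its two oxygens as sulfur dioxide. C10-C4 rises to a double bond. C9-C7 rises to a double bond. C8-C6 rises to a double bond. C6-C9 drops to a single bond. C7-C10 drops to a single bond. What remains is an open chain of six carbons, running C4, C10, C7, C9, C6, C8, with the methoxy group on C10.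

A: The step drawn here, read from left to right, is a cheletropic loss of sulfur dioxide from a 2,7-dihydrothiepine 1,1-dioxide to a hexa-1,3,5-triene whose middle double bond is cis along the chain.

B: Then what is open? How high is the saddle point above the reactant? Does that figure stay the same from one level to another? And where does the path end?

A: Take the convention now: barriers are counted from the reactant at its lowest located minimum; unless something else is named they are given in electronic energy, in the gas phase, at ωB97M-V/def2-TZVP//B3LYP-D3(BJ)/def2-SVP. The calculation finds a barrier of 34.6 kcal/mol in electronic energy above the reactant at its lowest located minimum at ωB97M-V/def2-TZVP//B3LYP-D3(BJ)/def2-SVP in the gas phase.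

B: And with the same geometries at other levels?

A: The barrier in electronic energy above the reactant at its lowest located minimum in the gas phase, always with the saddle point and the minima on both sides as optimised at B3LYP-D3(BJ)/def2-SVP, comes to 17.4 kcal/mol at B3LYP-D3(BJ)/def2-SVP, 23.1 kcal/mol at B3LYP-D3(BJ)/def2-TZVP, 33.1 kcal/mol at ωB97X-D/def2-TZVP and 34.6 kcal/mol at ωB97M-V/def2-TZVP.

B: What is the shift against the geometry's own level, keeping the functional and enlarging the basis?

A: In electronic energy in the gas phase, the change from B3LYP-D3(BJ)/def2-SVP to B3LYP-D3(BJ)/def2-TZVP//B3LYP-D3(BJ)/def2-SVP raises the barrier, counted from the reactant at its lowest located minimum, by 5.7 kcal/mol.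

B: And with ωB97X-D/def2-TZVP?

A: In electronic energy in the gas phase, the change from B3LYP-D3(BJ)/def2-SVP to ωB97X-D/def2-TZVP//B3LYP-D3(BJ)/def2-SVP raises the barrier, counted from the reactant at its lowest located minimum, by 15.7 kcal/mol.

B: Where does the step lead?

A: The computed step has a 7.6 kcal/mol reaction energy in electronic energy between the minima at the two ends of the path at B3LYP-D3(BJ)/def2-SVP in the gas phase. The computed path shows an 18.4 kcal/mol reaction energy in electronic energy between the minima at the two ends of the path at ωB97M-V/def2-TZVP//B3LYP-D3(BJ)/def2-SVP in the gas phase.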